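What could the forecaster see? Only the drawn structures, the list of changing bonds, the method and the medium. No energy, no length, no bond order. I put myself in the same seat and start from the drawing.

The reactant is `C#[C:8][C:7](=O)CC[CH:3]=O`. An aldehyde end at C3 carries H3. A ketone carbon C7 carries the alkyne carbon C8. Two methylene groups link C3 and C7. The products are `O=[C:3]1CC[C:7]1=O` and `C#[CH:8]`. I read off what must happen. C3-H3 breaks. C7-C8 breaks. C8-H3 forms. C3-C7 forms, and that closes a four-membered ring bearing two neighbouring carbonyl groups. The reacting atoms C3, H3, C8 and C7 themselves make a ring of four at the saddle point.

Now I retell the forecast. The forecaster pictured a four-centre exchange of sigma bonds with the hydrogen bridging two carbons. It reasoned that such an arrangement would get poor help from orbital overlap. The forecaster judged both breaking bonds to be strong, and it thought the bond from carbonyl to alkyne was stiffened further by conjugation. The forecaster concluded that the barrier should be very high. The forecaster thought the product side would be costly in energy, and it inferred that the saddle point should therefore look like the products, a late one. For the geometry it expected the aldehyde bond to hydrogen to be stretched clearly past its normal length. The forecaster expected the bond from carbonyl to alkyne to be long already, somewhere around midway to separation.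

Now I turn to the calculation, beginning with geometry. I take the aldehyde hydrogen. The optimised reactant has C3-H3 measuring 1.12 Å at the reactant end of the path. At the saddle point I find C3-H3 measuring 1.45 Å at the transition state. On this length, the forecast of 1.45 Å for C3-H3 is exactly the calculated value and counts as a hit.

Next, the bond that releases the alkyne. It starts as C7-C8 measuring 1.46 Å at the reactant end of the path. The saddle point shows C7-C8 measuring 2.09 Å at the transition state. The forecast of 1.95 Å for C7-C8 is 0.14 Å shorter than the calculated value and counts as a hit.

The two forming contacts complete the four-membered arrangement: C8-H3 measuring 1.41 Å and C3-C7 measuring 2.13 Å.

How far has each bond come? I need a convention: the bond orders are of Wiberg's kind, in the IAO basis and the charges are IAO charges, at B3LYP-D3(BJ)/def2-SVP. For the breaking pair, C3-H3 has made 63% of its change in bond order at the transition state, and C7-C8 has made 69% of its change in bond order. For the forming pair, C8-H3 has made 37% of its change in bond order, and C3-C7 has made 31% of its change in bond order. I check the overall figure: on average the four forming and breaking bonds stand at 50% of their change in bond order. As to where that places the saddle point, the blind forecast that the transition state would be late does not hold: this is a central transition state.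

The hydrogen in flight deserves a look. It goes from a charge of 0.08 e on H3 at the reactant end of the path to a charge of 0.20 e on H3 at the transition state. Its receiving carbon goes from a charge of -0.08 e on C8 at the reactant end of the path to a charge of -0.31 e on C8 at the transition state.

Energy is what remains. The convention comes once: what follows is electronic energy at ωB97M-V/def2-TZVP on geometries from B3LYP-D3(BJ)/def2-SVP in the gas phase wherever nothing else is named, with each barrier counted from the minimum at the reactant end of the path. Between the two ends, the computed path has a 21.0 kcal/mol reaction energy in electronic energy between the minima at the two ends of the path at ωB97M-V/def2-TZVP//B3LYP-D3(BJ)/def2-SVP in the gas phase. For the climb itself the calculation finds a barrier in electronic energy above the minimum at the reactant end of the path at ωB97M-V/def2-TZVP//B3LYP-D3(BJ)/def2-SVP in the gas phase that comes to 92.1 kcal/mol. Set beside that number, the blind forecast of 70.0 kcal/mol for the barrier in electronic energy above the minimum at the reactant end of the path at ωB97M-V/def2-TZVP//B3LYP-D3(BJ)/def2-SVP in the gas phase lies 22.1 kcal/mol under the calculated value.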